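Notes to self on the methyl shift in `[H]/N=C(\C[C:6](C)([NH2:1])[CH3:4])[CH:7]=[O:2]`, which ends up as `[H]/N=C(\C/[C:6](C)=[N:1]/[H])[CH:7]([OH:2])[CH3:4]`.

What sits where, read straight off the drawing. C6 is a quaternary carbon: it carries the methyl carbon C4, a second methyl group, the amine nitrogen N1 and a methylene group. That methylene leads to an imine carbon, and the imine carbon in turn carries the aldehyde carbon C7 with its oxygen O2. H1 is one of the hydrogens on N1. In the product C4 is bonded to C7, the former H1 is bonded to O2, the aldehyde has become a secondary alcohol, and C6 and N1 make up a second imine.

Bookkeeping of the bonds. C4-C7 forms and O2-H1 forms. C6-C4 breaks and N1-H1 breaks. C6-N1 rises to a double bond, and C7-O2 drops to a single bond. The atoms H1, N1, C6, C4, C7 and O2 make a ring of six atoms at the transition state.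

Now what one would expect with only the structures in hand. The forecaster reasoned that a tetrahedral carbon is a poor group to hand over, because its bonds are directional. It reasoned that the two partial bonds to the methyl carbon would both be weak at the top, so the cost of cutting a carbon-carbon single bond should be poorly repaid by the new one. The forecaster expected a barrier above that of the corresponding hydrogen transfer. On the sequence, the forecaster expected the cleavage at C6 to run ahead of the attachment at C7. The proton was expected to move only once the oxygen had become basic enough. The forecaster pictured heavy-atom reorganisation and then hydrogen transfer, so the path should show two stages through a single barrier. The transition state was expected to be central.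

Conventions before any number: barriers are counted from the minimum at the reactant end of the path; unless something else is named they are given in electronic energy, in the gas phase, at B3LYP-D3(BJ)/def2-SVP. Also, bond orders are Wiberg bond orders in the IAO basis.

Walking the path from the reactant end. The thing to look at near the start of the bond-changing stretch is where the methyl carbon stands between C6 and C7, and where H1 stands between N1 and O2: 2% into the stretch of the path in which the bonds change, the electronic energy at B3LYP-D3(BJ)/def2-SVP in the gas phase stands at 31.5 kcal/mol above the minimum at the reactant end of the path; C4-C7 is 2.58 Å long (bond order 0.04), O2-H1 is 1.88 Å long (0.05), C6-C4 is 1.88 Å long (0.85), N1-H1 is 1.02 Å long (0.87).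

Next question: where is the top? In the calculation, the transition state lies at 48% of the stretch of the path in which the bonds change. How far has each carbon-carbon bond come there? C6-C4 is further along than C4-C7 at the transition state. For the two bonds to H1, N1-H1 and O2-H1 are about equally far along at the transition state.

Past the top, the same four bonds are worth checking again, with an eye on which partner now has H1: 75% into the stretch of the path in which the bonds change, the electronic energy at B3LYP-D3(BJ)/def2-SVP in the gas phase stands at 36.5 kcal/mol above the minimum at the reactant end of the path; C4-C7 is 1.94 Å long (bond order 0.80), O2-H1 is 1.00 Å long (0.65), C6-C4 is 2.65 Å long (0.03), N1-H1 is 1.49 Å long (0.23).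

How do the two bonds to hydrogen relate over the whole stretch? Along the path N1-H1 and O2-H1 change together. Relative to the breaking carbon-carbon bond, along the path N1-H1 lags behind C6-C4.

Height of the climb. The path's own top corresponds to a barrier in electronic energy above the minimum at the reactant end of the path at B3LYP-D3(BJ)/def2-SVP in the gas phase that comes to 58.5 kcal/mol. A single-point check on the same geometries yields a barrier in electronic energy above the minimum at the reactant end of the path at ωB97M-V/def2-TZVP//B3LYP-D3(BJ)/def2-SVP in the gas phase that comes to 65.6 kcal/mol.

Now the scorecard. On the height: the blind forecast of 58.0 kcal/mol for the barrier in electronic energy above the minimum at the reactant end of the path at B3LYP-D3(BJ)/def2-SVP in the gas phase lies 0.5 kcal/mol under the calculated value and counts as a hit. The blind forecast that C6-C4 would change before C4-C7 along the path holds: along the path C4-C7 lags behind C6-C4. As for where the top sits among the bond changes, the forecast that the transition state would be central does not hold: judged by how far the bond changes have come, the transition state is early. Finally, the number of stages: the forecast that the path would run in two stages does not hold: along the path the bonds change in one stage.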